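Which bonds have to be made and broken in `C[Si](C)(C)c1cccc[c:7]1[O:4][C:3](C)=[S:6]>>C[Si](C)(C)c1cccc[c:7]1[S:6][C:3](C)=[O:4]`? C7-S6 forms and C7-O4 breaks, and C7 is the ring carbon that carries O4 on the left and S6 on the right. The neighbouring ring carbon keeps its trimethylsilyl group on both sides. At C3, which keeps its methyl group, O4-C3 rises to a double bond and C3-S6 drops to a single bond. The step drawn here, read from left to right, is a 1,3 shift of an aryl group from oxygen to sulfur in O-aryl thiono compounds.

A sceptic asks what any number here stands on. The saddle point and the minima on both sides were optimised at B3LYP-D3(BJ)/def2-SVP, and each further level is a single point on those geometries. How high is the saddle point at each level? What reaction energy goes with each? How far does each barrier stand from the one at the geometry's own level? What follows is electronic energy at B3LYP-D3(BJ)/def2-SVP in the gas phase, with each barrier counted from the reactant at its lowest located minimum, wherever nothing else is named.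

The question of height starts with the level of the geometries, where the calculation arrives at a barrier of 41.5 kcal/mol at B3LYP-D3(BJ)/def2-SVP in the gas phase, in electronic energy, above the reactant at its lowest located minimum. What happens if the functional stays and the basis set changes? One single point yields a barrier of 41.2 kcal/mol at B3LYP-D3(BJ)/6-31G(d)//B3LYP-D3(BJ)/def2-SVP in the gas phase, in electronic energy, above the reactant at its lowest located minimum. Another brings a barrier of 39.5 kcal/mol at B3LYP-D3(BJ)/def2-TZVP//B3LYP-D3(BJ)/def2-SVP in the gas phase, in electronic energy, above the reactant at its lowest located minimum. Now a second functional has to be tested, and its first single point comes to a barrier of 42.8 kcal/mol at PBE0-D3(BJ)/def2-SVP//B3LYP-D3(BJ)/def2-SVP in the gas phase, in electronic energy, above the reactant at its lowest located minimum. With its other basis set, the saddle point stands at a barrier of 40.9 kcal/mol at PBE0-D3(BJ)/def2-TZVP//B3LYP-D3(BJ)/def2-SVP in the gas phase, in electronic energy, above the reactant at its lowest located minimum. One level remains, and it returns a barrier of 45.6 kcal/mol at M06-2X/6-311+G(d,p)//B3LYP-D3(BJ)/def2-SVP in the gas phase, in electronic energy, above the reactant at its lowest located minimum.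

At the other end of the path stands the product, and its energy has to be checked in the same order. The minima give a -9.3 kcal/mol reaction energy at B3LYP-D3(BJ)/def2-SVP in the gas phase, in electronic energy, between the reactant and the product, each at its lowest located minimum. Next comes a -8.2 kcal/mol reaction energy at B3LYP-D3(BJ)/6-31G(d)//B3LYP-D3(BJ)/def2-SVP in the gas phase, in electronic energy, between the reactant and the product, each at its lowest located minimum. Then comes a -11.6 kcal/mol reaction energy at B3LYP-D3(BJ)/def2-TZVP//B3LYP-D3(BJ)/def2-SVP in the gas phase, in electronic energy, between the reactant and the product, each at its lowest located minimum. The second functional opens with a -9.5 kcal/mol reaction energy at PBE0-D3(BJ)/def2-SVP//B3LYP-D3(BJ)/def2-SVP in the gas phase, in electronic energy, between the reactant and the product, each at its lowest located minimum. Its other basis set yields a -11.6 kcal/mol reaction energy at PBE0-D3(BJ)/def2-TZVP//B3LYP-D3(BJ)/def2-SVP in the gas phase, in electronic energy, between the reactant and the product, each at its lowest located minimum. The remaining level closes the series with a -9.0 kcal/mol reaction energy at M06-2X/6-311+G(d,p)//B3LYP-D3(BJ)/def2-SVP in the gas phase, in electronic energy, between the reactant and the product, each at its lowest located minimum.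

What is still open is the distance of each barrier from the reference, and each level has to answer separately. For the first single point, with B3LYP-D3(BJ)/def2-SVP as the reference, B3LYP-D3(BJ)/6-31G(d)//B3LYP-D3(BJ)/def2-SVP moves the barrier, counted from the reactant at its lowest located minimum, by no more than 0.3 kcal/mol, in electronic energy in the gas phase: the two values count as about the same. For the second, with B3LYP-D3(BJ)/def2-SVP as the reference, B3LYP-D3(BJ)/def2-TZVP//B3LYP-D3(BJ)/def2-SVP gives a barrier, counted from the reactant at its lowest located minimum, that is 2.0 kcal/mol lower, in electronic energy in the gas phase. Turning to the second functional, with B3LYP-D3(BJ)/def2-SVP as the reference, PBE0-D3(BJ)/def2-SVP//B3LYP-D3(BJ)/def2-SVP gives a barrier, counted from the reactant at its lowest located minimum, that is 1.3 kcal/mol higher, in electronic energy in the gas phase. With its other basis set, with B3LYP-D3(BJ)/def2-SVP as the reference, PBE0-D3(BJ)/def2-TZVP//B3LYP-D3(BJ)/def2-SVP moves the barrier, counted from the reactant at its lowest located minimum, by no more than 0.6 kcal/mol, in electronic energy in the gas phase: the two values count as about the same. For the remaining level, with B3LYP-D3(BJ)/def2-SVP as the reference, M06-2X/6-311+G(d,p)//B3LYP-D3(BJ)/def2-SVP gives a barrier, counted from the reactant at its lowest located minimum, that is 4.1 kcal/mol higher, in electronic energy in the gas phase.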